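`COC(OC)c1cc[c:7]([N+:9]#[C-:6])cc1`

The reactant carries two substituents on one benzene ring. C7 is a ring carbon, and its two neighbours in the ring each bear one hydrogen. The substituent on C7 is the isocyano group: N9 is the atom attached to the ring, and C6 is the terminal atom, joined to N9 alone. As drawn, N9 has a formal positive charge and C6 a formal negative charge. The ring carbon across from C7 bears the dimethoxymethyl group, a carbon with one hydrogen and two methoxy groups on it, and this group is drawn unchanged on both sides of the reaction. The step as drawn is `COC(OC)c1cc[c:7]([N+:9]#[C-:6])cc1>>COC(OC)c1cc[c:7]([C:6]#[N:9])cc1`. As drawn, from left to right, this step is a rearrangement of an isocyanide to a nitrile.

Comparing the two sides atom by atom, the ring and the dimethoxymethyl group stay as they are. On the product side C7 carries C6, and N9 has become the terminal atom. The formal charges drawn on N9 and C6 in the reactant are absent from the product. C6 and N9 stay bonded to each other on both sides, so the pair of atoms ends up attached to C7 through its other end. One bond forms and one breaks: C7-C6 forms, and C7-N9 breaks. Both changes take place at the same ring carbon.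

Several things are open at this stage. How many stages does the path from one side to the other have? Where along it does the transition state lie? What do the two changing bonds look like there? What is the energy difference between the two ends of the path, and how high is the barrier? The answers come from the calculation.

Barriers are counted from the minimum at the reactant end of the path; unless something else is named they are given in electronic energy, in the gas phase, at B3LYP-D3(BJ)/def2-SVP. By bond order is meant the Wiberg bond order in the IAO basis, by charge the IAO charge. The path has a single stage.

Along the path the atoms to watch are C7, C6 and N9, and the quantities to read at each point are the distance and the bond order of C7-C6 and of C7-N9. A point near the start of the stretch in which these contacts change shows where the atoms stand there. At 2% of the stretch of the path in which the bonds change the electronic energy at B3LYP-D3(BJ)/def2-SVP in the gas phase is 19.8 kcal/mol above the minimum at the reactant end of the path, with C7-C6 at 2.28 Å (bond order 0.05), C7-N9 at 1.43 Å (0.97).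

The next place to look is the top of the energy profile. Where does it lie? The transition state lies at 63% of the stretch of the path in which the bonds change. Judged by how far the bond changes have come, the transition state is late. The two contacts at C7 are again what there is to inspect in the molecule. At 63% of the stretch of the path in which the bonds change the electronic energy at B3LYP-D3(BJ)/def2-SVP in the gas phase is 42.2 kcal/mol above the minimum at the reactant end of the path, with C7-C6 at 1.64 Å (bond order 0.69), C7-N9 at 1.79 Å (0.44).

The point at 63% of that stretch is not the path's end: its energy stands 61.5 kcal/mol above the minimum at the product end of the path. The step comes with a reaction energy in electronic energy between the minima at the two ends of the path at B3LYP-D3(BJ)/def2-SVP in the gas phase that comes to -19.3 kcal/mol.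

And how high is the barrier of this step? The path has a barrier in electronic energy above the minimum at the reactant end of the path at B3LYP-D3(BJ)/def2-SVP in the gas phase that comes to 42.2 kcal/mol. Beside it stands a barrier in electronic energy above the minimum at the reactant end of the path at ωB97M-V/def2-TZVP//B3LYP-D3(BJ)/def2-SVP in the gas phase that comes to 37.2 kcal/mol.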